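Look at the board with me and read this reaction from left to right: `CN1CCN(CCCOc2ccc3c(c2)oc(=O)c([N+](=O)[O-])[c:6]3[O-:2])CC1.C[CH2:7][Br:8]>>CN1CCN(CCCOc2ccc3c(c2)oc(=O)c([N+](=O)[O-])[c:6]3[O:2][CH2:7]C)CC1.[Br-:8]`. The forecaster pictured O2 attacking C7 from the back, with bromide leaving on the far side. Read left to right, it is a substitution of halide by an aryloxide. A neural network potential, OrbMol v2, did the calculation.

What can you read off the drawing yourself? In the substrate, O2 sits on C6 and carries the negative charge. The ring carbon next to C6 bears a nitro group. In the bromoethane, C7 is the methylene carbon and carries Br8. O2-C7 forms and C7-Br8 breaks.

How good a nucleophile is O2? The forecaster judged it a poor one. It reasoned that the charge on O2 was spread through the ring, into the lactone carbonyl and above all into the nitro group. The anion should therefore be much less basic than a plain phenoxide.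

And how high should the barrier be? The forecaster argued that a large delocalised anion would find only a shallow well beside its partner. It thought that bromide was not clearly a more stable anion than this one, so the step would gain little driving force. Bringing the two molecules together should cost further free energy on top of the electronic height of the saddle point. The forecaster added that cost to reach its barrier.

What should the transition state look like? The forecaster reasoned that a weak nucleophile would give a late, loose structure. It expected C7-Br8 to be stretched well beyond its normal length. It expected O2-C7 to be fairly advanced.

Now to the calculation. Numbers mean free energy (Grimme, 1 atm), gas phase, with barriers from the separated molecules, where nothing else is named.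

So how high is the climb? The calculation finds a barrier of 28.4 kcal/mol. Only one starting conformer was followed. The blind forecast of 26.0 kcal/mol for the barrier was 2.4 kcal/mol too low. Across the whole step, you get a 24.5 kcal/mol reaction energy, between the separate, relaxed molecules of the two sides.

Now look at the saddle point itself. Wiberg bond orders and charges come from GFN2-xTB. The three reacting atoms O2, C7 and Br8 make an angle O2-C7-Br8 of 161° at the transition state.

Take the bond that forms. The optimised saddle point has O2-C7 with a bond order of 0.39 at the transition state, beside C6-O2 with a bond order of 1.37. In length, the structure shows O2-C7 at 1.92 Å, and the product side has O2-C7 at 1.47 Å at the product end of the path. The blind forecast of 2.00 Å for O2-C7 at the transition state was 0.08 Å too long, which counts as a hit.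

What about the bond that breaks? At the saddle point you find C7-Br8 with a bond order of 0.40. The reactant side has C7-Br8 at 1.97 Å at the reactant end of the path, and the saddle point has C7-Br8 at 2.65 Å at the transition state. The forecast of 2.42 Å for C7-Br8 was 0.23 Å too short. The potential was fitted to ωB97M-V/def2-TZVPD.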